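In `c1coc(/[CH:1]=[CH:9]/[CH2:7][N:2]=[N+:4]=[N-:6])c1>>c1coc([C@@H:1]([N:6]=[N+:4]=[N-:2])[CH:9]=[CH2:7])c1`, a furan ring sits on C1, joined through the ring carbon next to the ring oxygen, and an azide group sits on C7, joined through N2.

As drawn, from left to right, this step is a [3,3]-sigmatropic shift of an allylic azide (Winstein rearrangement).

On the left, `c1coc(/[CH:1]=[CH:9]/[CH2:7][N:2]=[N+:4]=[N-:6])c1` is an allylic azide. C1 and C9 each carry one hydrogen and share a double bond, drawn trans, with the furan ring directly on C1. C7 is a methylene carbon bearing N2, and the azide chain runs N2, N4, N6, with the formal positive charge on N4 and the formal negative charge on N6.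

On the right, `c1coc([C@@H:1]([N:6]=[N+:4]=[N-:2])[CH:9]=[CH2:7])c1` is an isomer of it and also an allylic azide. C1 carries the furan ring, one hydrogen, C9 and N6, and it is a stereocentre, drawn as a single configuration. C9 and C7 form a vinyl group, with C7 as its methylene end. The azide chain runs N6, N4, N2, and the formal negative charge stands on N2.

N6-C1 is the new bond, and N2-C7 is lost. C7-C9 rises to a double bond, and C9-C1 drops to a single bond. The nitrogen bonded to carbon on the left, N2, is the chain end on the right, and the chain end on the left, N6, is the nitrogen bonded to carbon on the right.

The energies are electronic, in the gas phase; one set of geometries, optimised at B3LYP-D3(BJ)/def2-SVP, serves both levels; by reaction energy is meant the difference between the reactant and the product, each at its lowest located minimum. At B3LYP-D3(BJ)/def2-SVP this step's reaction energy is 8.0 kcal/mol; at ωB97M-V/def2-TZVP it is 5.7 kcal/mol: a shift of -2.3 kcal/mol. For this class (108 counted steps), the shift has a median of -1.6 kcal/mol, eight of ten from -2.5 kcal/mol to -0.5 kcal/mol; this step, one of those counted, lies inside that span. For a further step in this class, take 1.6 kcal/mol off the value at B3LYP-D3(BJ)/def2-SVP, and the result estimates its reaction energy at ωB97M-V/def2-TZVP; the margin is 1.1 kcal/mol, as far as that span reaches from the median; what the margin covers is the shift's spread among the counted steps, not the error of either level. Worked on this step, 8.0 kcal/mol less 1.6 kcal/mol makes 6.4 kcal/mol, against 5.7 kcal/mol at ωB97M-V/def2-TZVP; 0.7 kcal/mol apart, inside the margin.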